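`c1coc([C@@H:3]2[N:9]=[CH:5][CH2:1]2)n1`

C1-C3 has to break, and it is the one bond that is lost. Three others change their order: C5-N9 drops to a single bond, C1-C5 rises to a double bond, and N9-C3 rises to a double bond. A drawing fixes that list and stops there: it gives no height and no sequence of events.

What exactly is the starting structure? The reactant `C1=N[C@@H](c2ncco2)C1` is a four-membered ring holding one nitrogen, and a five-membered ring with oxygen and nitrogen hangs on it. With labels it reads `c1coc([C@@H:3]2[N:9]=[CH:5][CH2:1]2)n1`: C3 carries the substituent ring, and C1 is the methylene carbon. The product chain runs C3, N9, C5, C1, with a double bond at each end.

Here the fork appears, and the bond list is blind to it. The E-imine path is `c1coc([C@@H:3]2[N:9]=[CH:5][CH2:1]2)n1>>c1coc(/[CH:3]=[N:9]/[CH:5]=[CH2:1])n1`, and the Z-imine path is `c1coc([C@@H:3]2[N:9]=[CH:5][CH2:1]2)n1>>c1coc(/[CH:3]=[N:9]\[CH:5]=[CH2:1])n1`. Both names cover the same atoms in the same sequence, and the drawn products differ in their geometry at the imine double bond alone. Three things are open. How far has the breaking bond gone at each saddle point? How high is each barrier? Do the two products differ in energy as well?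

A claim about how far a bond has gone needs a measure, and here by bond order is meant the Wiberg bond order in the IAO basis, at B3LYP-D3(BJ)/def2-SVP. Take the E-imine path: C1-C3 has made 45% of its change in bond order at the E-imine transition state. Now the rival: C1-C3 has made 47% of its change in bond order at the Z-imine transition state.

Those shares describe structure and carry no energy. The next thing to establish is the height of each saddle point above the shared reactant, and any such height needs its terms stated: the level is ωB97M-V/def2-TZVP//B3LYP-D3(BJ)/def2-SVP in the gas phase and the energies are given in electronic energy, unless something else is named; a barrier is counted from the reactant at its lowest located minimum. Setting the two saddle points side by side, from the Z-imine path to the E-imine path the barrier in electronic energy above the reactant at its lowest located minimum at ωB97M-V/def2-TZVP//B3LYP-D3(BJ)/def2-SVP in the gas phase goes down by 4.8 kcal/mol, from 37.8 kcal/mol to 33.0 kcal/mol. With both heights in hand, the E-imine path is favoured over the Z-imine path, of the paths computed.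

What sets the two transition states apart? One candidate is the progress of the breaking bond, now placed across the two paths: the share of its change in bond order that C1-C3 has made at the Z-imine transition state, 47%, and that at the E-imine transition state, 45%, are about the same. Where does each saddle point stand between reactant and product? The transition state is central in both paths.

How do the two ends of the paths stand against the shared reactant? For the two products, the reaction energy in electronic energy between the separate, relaxed molecules of the two sides at ωB97M-V/def2-TZVP//B3LYP-D3(BJ)/def2-SVP in the gas phase on the Z-imine path, -3.2 kcal/mol, is higher than that on the E-imine path, -6.2 kcal/mol.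

One check remains for a sceptic: how far does the gap between the barriers hang on the level of the energies? The geometry optimisation carries barriers of its own, and there the barrier in electronic energy above the reactant at its lowest located minimum at B3LYP-D3(BJ)/def2-SVP in the gas phase on the E-imine path, 28.2 kcal/mol, is lower than that on the Z-imine path, 33.0 kcal/mol.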